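One group is exchanged between the two reactants: `C=[C:1]=[N:9]/[C:4](C)=[CH:8]/O` has a hydroxy group on C8, and `C=C=N/C(C)=C/N` has an amino group at the same carbon. Everything else in the chain is the same, atom for atom.

Where does the exchanged group sit relative to the reacting atoms? The labelled reaction of the hydroxy member is `C=[C:1]=[N:9]/[C:4](C)=[CH:8]/O>>C=[C:1]1[N:9]=[C:4](C)[CH:8]1O`. C8 is one end of the new bond C8-C1, which closes a four-membered ring out of C1, N9, C4 and C8. The varied group therefore stands directly on an atom that gains a bond. In the drawn structures C4-C8 drops to a single bond, C4-N9 rises to a double bond, and N9-C1 drops to a single bond.

How high is the barrier in each case, and what does the exchange do to it? On conventions, what follows is electronic energy at ωB97M-V/def2-TZVP on geometries from B3LYP-D3(BJ)/def2-SVP in the gas phase wherever nothing else is named, with each barrier counted from the minimum at the reactant end of the path. In the calculation, from the amino member to the hydroxy member the barrier in electronic energy above the minimum at the reactant end of the path at ωB97M-V/def2-TZVP//B3LYP-D3(BJ)/def2-SVP in the gas phase goes up by 1.1 kcal/mol, from 28.6 kcal/mol to 29.7 kcal/mol.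

What does the saddle point look like in each member? In both, the reacting atoms form a ring of four atoms. The group stands on C8. The bond to ask about next is C8-C1, and its length comes into view: C8-C1 at the transition state of the amino member, 2.08 Å, and that bond at the transition state of the hydroxy member, 2.07 Å, are about the same.

Where along the path does the saddle point lie? By the computed structures, the transition state is central in both members.

What charge sits on the carbon that bears the exchanged group? A word on definitions: the charges are IAO charges and the bond orders are of Wiberg's kind, in the IAO basis, at B3LYP-D3(BJ)/def2-SVP. For that atom, the charge on C8 at the transition state of the amino member, -0.07 e, is more negative than that at the transition state of the hydroxy member, 0.01 e.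

And the other end of the new bond? The optimised saddle points show 0.12 e on C1 at the transition state of the hydroxy member and 0.10 e on C1 at the transition state of the amino member.

Where does the step end for each member? Each product is the ring as drawn, `C=C1N=C(C)C1O` and `C=C1N=C(C)C1N`, and for the energies of the two ring closures the reaction energy in electronic energy between the minima at the two ends of the path at ωB97M-V/def2-TZVP//B3LYP-D3(BJ)/def2-SVP in the gas phase for the amino member, -2.9 kcal/mol, is higher than that for the hydroxy member, -4.1 kcal/mol.

What do the barriers look like at the level of the geometries themselves? The hydroxy member has a barrier of 32.5 kcal/mol in electronic energy above the minimum at the reactant end of the path at B3LYP-D3(BJ)/def2-SVP in the gas phase for the hydroxy member. The amino member has a barrier of 31.1 kcal/mol in electronic energy above the minimum at the reactant end of the path at B3LYP-D3(BJ)/def2-SVP in the gas phase for the amino member.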